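`Cl[C:8]#[N+:5][O-:6].FC(F)(F)[N:2]=[CH2:4]>>FC(F)(F)[N:2]1[C:8](Cl)=[N:5][O:6][CH2:4]1`

`Cl[C:8]#[N+:5][O-:6].N#CC[N:2]=[CH2:4]>>N#CC[N:2]1[C:8](Cl)=[N:5][O:6][CH2:4]1`

As drawn, from left to right, either reaction is a 1,3-dipolar cycloaddition of a nitrile oxide to an imine.

Same in both: the nitrile oxide, a chain of C8, N5 and O6 with chlorine on C8, a triple bond C8-N5, a positive formal charge on N5 and a negative one on O6. Same too: the imine core, N2 double-bonded to C4, with C4 a methylene end. The bond changes can be told once for both reactions. C8-N2 forms and O6-C4 forms: the nitrile oxide carbon ends up on the imine nitrogen, the oxide oxygen on the methylene carbon. N2-C4 drops to a single bond. C8-N5 is triple on the left and double on the right. No bond breaks as drawn, and the chlorine stays on C8.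

The one change is the group on N2. The trifluoromethyl member has a carbon bearing three fluorines there; the cyanomethyl member has a methylene bearing a cyano group. In each member the group sits directly on N2, an atom that gains a bond, and stays there in the product. Each product is a neutral five-membered ring, going round N2, C8, N5, O6, C4 and back to N2, with C8 double-bonded to N5 and C4 a methylene between O6 and N2.

No structure is optimised anew for either level: the geometries are those of B3LYP-D3(BJ)/def2-SVP; either member's barrier starts from the separated molecules; the barriers are told in electronic energy, in the gas phase; no lower barrier is named where the two lie within 1.0 kcal/mol.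

For the trifluoromethyl member the barrier at M06-2X/def2-TZVP is 10.1 kcal/mol, for the cyanomethyl member it is 12.8 kcal/mol; between the two lies a gap of 2.7 kcal/mol, the trifluoromethyl member being the lower.

At ωB97M-V/def2-TZVP the barrier is 7.0 kcal/mol for the trifluoromethyl member and 9.8 kcal/mol for the cyanomethyl member; the gap is 2.8 kcal/mol, and the lower barrier is the trifluoromethyl member's.

The trifluoromethyl member's barrier moves by -3.1 kcal/mol from M06-2X/def2-TZVP to ωB97M-V/def2-TZVP, the cyanomethyl member's by -3.0 kcal/mol; the gap, the cyanomethyl member's barrier less the trifluoromethyl member's, goes from +2.7 kcal/mol to +2.8 kcal/mol: a move of 0.1 kcal/mol.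

Taking the counted pairs of the class together, 79 pairs of 66 reactions, the sizes of the moves have these medians: 2.6 kcal/mol for a barrier, 0.7 kcal/mol for a gap; for eight of ten gaps the move is 1.0 kcal/mol or less; of the 63 pairs whose gap is called at M06-2X/def2-TZVP, the order is kept at ωB97M-V/def2-TZVP by 55, turned round by none and too close to call for 8; this pair is one of those counted.

As for a further pair of this class, the gap at ωB97M-V/def2-TZVP is usually found within 1.0 kcal/mol of the gap at M06-2X/def2-TZVP; a barrier by itself moves by 2.6 kcal/mol in the median, at least twice as far as a gap (0.7 kcal/mol); these numbers are on the change of level alone, not on how true either level is.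

For this pair the gap's move is 0.1 kcal/mol: within the 1.0 kcal/mol of eight in ten; and the order stands: the lower barrier is the trifluoromethyl member's at M06-2X/def2-TZVP and at ωB97M-V/def2-TZVP.

How often such an estimate holds was counted on some computed cases of the class; for further cases it may hold less often.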